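Student: Given `Fc1c(cc(c(OC[CH:5]=[CH2:4])[c:8]1)C(=O)c1cc(n[nH]1)C#N)C>>c12c(C(=O)c3cc(C#N)n[nH]3)cc(C)c(F)[c:8]2[CH2:4][CH:5]CO1`, which bonds change in this step, and how high is its barrier?

Tutor: Begin with the bonds. C4-C8 is the new bond, and it closes a ring. C4-C5 becomes single. No bond in the drawing breaks. The reaction is a six-membered ring closure by an aryl radical onto an allyl group.

Now read the reacting atoms off the reactant. C8 is a ring carbon with no hydrogen and an open valence. C4 is the terminal methylene of the allyl group, and C5 is its inner carbon. Next, look at the neighbours. One ring carbon beside C8 bears fluorine, and the other bears the ether oxygen of the allyl chain. The methyl group stands on the ring carbon next to the fluorine. A ketone on the ring links it to a five-membered ring with two nitrogens and a cyano group. In the product, C5 has one hydrogen and the open valence, and C4 is a methylene between C5 and C8.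

That leaves two questions for the transition state. How far apart are C4 and C8 there, and how far has C4-C5 stretched? The calculation finds C4-C8 measuring 2.35 Å at the transition state, with a C4-C5 distance of 1.34 Å in the transition structure. For comparison, the double bond of the reactant shows a C4-C5 distance of 1.32 Å at the path's start. The new ring shows C4-C8 measuring 1.51 Å at the path's end, beside a C4-C5 length of 1.48 Å at the path's end.

Now for the energies: the measure is gas-phase electronic energy, from the minimum on the reactant side. The neural network potential OrbMol v2 yielded both geometries and energies. How high is the step? It has a barrier of 4.6 kcal/mol. And where does it finish? Closing the ring comes with a -42.7 kcal/mol reaction energy, from start to end of the path. One initial conformer stands behind the barrier. The potential was built to copy ωB97M-V in def2-TZVPD.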